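Let us start with what stands on the board, `[H]/[O+]=[C:7](/C)[NH:2]/[CH:8]=C(/[O-])O.[CH4:6]>>C[C:7](O)([NH:2][CH2:8]C(=O)O)[CH3:6]`. C7 carries a methyl group, a protonated oxygen with the positive formal charge, and N2. N2 is bonded to C8, and C8 is double-bonded to a carbon that holds a hydroxyl group and the negatively charged oxygen. The partner is methane, `[CH4:6]`, with nothing on its carbon C6 but hydrogens. Now we read across to the product, `C[C:7]([CH3:6])(O)[NH:2][CH2:8]C(=O)O`. C7-C6 forms, C8-H6 forms and C6-H6 breaks, all in the same step. One hydrogen of methane ends up on C8, and C6 ends up on C7, which then bears two methyl groups, a hydroxyl group and N2.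

Our geometries come from B3LYP-D3(BJ)/def2-SVP: the saddle point and the minima on both sides are optimised there, and every other level is a single point on those geometries. How high is this saddle point at the geometry's own level? What does each of the other levels give? And how far does each of those numbers lie from the first?

Before we put numbers up, barriers are counted from the separated molecules; unless something else is named they are given in electronic energy, in the gas phase, at B3LYP-D3(BJ)/def2-SVP. For this step the calculation finds a 43.7 kcal/mol barrier in electronic energy above the separated molecules at B3LYP-D3(BJ)/def2-SVP in the gas phase. A single point on the same structures brings a 48.4 kcal/mol barrier in electronic energy above the separated molecules at B3LYP/def2-SVP//B3LYP-D3(BJ)/def2-SVP in the gas phase. The remaining level on our board comes to a 42.8 kcal/mol barrier in electronic energy above the separated molecules at ωB97M-V/def2-TZVP//B3LYP-D3(BJ)/def2-SVP in the gas phase.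

Now we take the shifts, in the same sequence. At B3LYP-D3(BJ)/def2-SVP, in electronic energy, the D3(BJ) dispersion term lowers the barrier, counted from the separated molecules, by 4.8 kcal/mol. For the remaining level, in electronic energy in the gas phase, the change from B3LYP-D3(BJ)/def2-SVP to ωB97M-V/def2-TZVP//B3LYP-D3(BJ)/def2-SVP moves the barrier, counted from the separated molecules, by 0.8 kcal/mol, which counts as about the same.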